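`[H]/N=[CH:6]/[N:5]=[C:9](/N)[CH:7]=O`

In the reactant, C6 carries one hydrogen and a doubly bonded imine nitrogen, and it sits on N5. N5 is double-bonded to C9. C9 holds an amino group and C7, and C7 is an aldehyde carbon with its oxygen and one hydrogen. The reaction as drawn is `[H]/N=[CH:6]/[N:5]=[C:9](/N)[CH:7]=O>>N[C:9]#[N:5].[H]/N=[CH:6]/[CH:7]=O`. Three single-bond changes can be read off it: C7-C6 forms, C9-C7 breaks and C6-N5 breaks. C9-N5 rises to a triple bond, and the amino group stays on C9. C6 thus ends up on C7 in a small imino aldehyde. At the transition state the reacting atoms form a ring of four atoms: N5, C9, C7 and C6.

From the structures one would expect a hard step. The forecaster reasoned that a four-centre shift of a trigonal carbon should be intrinsically costly, because the migrating carbon would bond poorly to both termini at once. The forecaster expected C6 to migrate from N5 onto C7 with C7 still attached to C9. It reasoned that C7 would grow more electron-rich as the carbonyl and the incoming group pulled on it, but that reason is mistaken, since a pull on its electrons would by itself make C7 more electron-poor. The C9-C7 bond should give way only after C7 had acquired its new partner, so C7-C6 should change before C9-C7. The forecaster pictured a path with a single saddle point that would behave as two stages, migration and then fragmentation. The forecaster judged that this saddle point would sit roughly midway between reactant and products.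

The path can now be followed from the reactant end, with an eye on C7-C6, C9-C7 and C6-N5. By bond order is meant the Wiberg bond order in the IAO basis. For the energies, barriers are counted from the minimum at the reactant end of the path; unless something else is named they are given in electronic energy, in the gas phase, at B3LYP-D3(BJ)/def2-SVP. Look at C6 and C7: 52% into the stretch of the path in which the bonds change, the electronic energy at B3LYP-D3(BJ)/def2-SVP in the gas phase stands at 88.6 kcal/mol above the minimum at the reactant end of the path; C7-C6 is 1.88 Å long (bond order 0.38), C9-C7 is 1.50 Å long (0.90), C6-N5 is 1.94 Å long (0.56).

Where does the transition state lie? The transition state comes at 60% of the stretch of the path in which the bonds change. The blind forecast that the transition state would be central holds: judged by how far the bond changes have come at the transition state, 51% on average (under 40% early, over 60% late), the transition state is central; the per cent of the stretch says where it lies on the way, which is another measure.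

How high is the saddle point? The calculation gives a barrier of 97.4 kcal/mol in electronic energy above the minimum at the reactant end of the path at ωB97M-V/def2-TZVP//B3LYP-D3(BJ)/def2-SVP in the gas phase. On the path itself the climb comes out as a barrier of 96.1 kcal/mol in electronic energy above the minimum at the reactant end of the path at B3LYP-D3(BJ)/def2-SVP in the gas phase. The blind forecast of 45.0 kcal/mol for the barrier in electronic energy above the minimum at the reactant end of the path at B3LYP-D3(BJ)/def2-SVP in the gas phase was 51.1 kcal/mol too low.

Do the bonds change together or one after the other? Along the path C9-C7 lags behind C6-N5. C6-N5 is half changed at 50% of the stretch of the path in which the bonds change, and C9-C7 is half changed at 70% of that stretch. Turning to C7-C6 and C9-C7, the blind forecast that C7-C6 would change before C9-C7 along the path has the numbers leaning in its favour: they put C7-C6 ahead, though not by enough on every measure for a firm call. The forecast that the path would run in two stages does not hold: the path runs in one stage.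

Then C9-C7 and C6-N5 are the bonds to look at, beside the new C7-C6: 75% into the stretch of the path in which the bonds change, the electronic energy at B3LYP-D3(BJ)/def2-SVP in the gas phase stands at 76.3 kcal/mol above the minimum at the reactant end of the path; C7-C6 is 1.57 Å long (bond order 0.90), C9-C7 is 1.81 Å long (0.36), C6-N5 is 2.12 Å long (0.11). The point at 75% of that stretch is not the path's end: its energy stands 57.4 kcal/mol above the minimum at the product end of the path. The calculation finds an 18.9 kcal/mol reaction energy in electronic energy between the minima at the two ends of the path at B3LYP-D3(BJ)/def2-SVP in the gas phase.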